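In the step `CC(=O)OC[C:4](COC(C)=O)=[O+:5][O-:7].[OH2:8]>>CC(=O)OC[C:4](COC(C)=O)([O:5][OH:7])[OH:8]`, which bonds are new on the product side, which are gone, and what sits at the reacting atoms? C4 of `CC(=O)OC[C:4](COC(C)=O)=[O+:5][O-:7]` carries two methylene groups, each bearing an acetyloxy group through its ester oxygen; the third neighbour of C4 is O5, and O7 is attached to O5 alone. The second molecule, `[OH2:8]`, is water, with O8 bonded to H8 and to one further hydrogen. The step drawn here, read from left to right, is an addition of the O-H bond of a single water or alcohol molecule across a carbonyl oxide, computed in the gas phase. On the left side, a double bond joins C4 to O5, O5 carries a formal positive charge and O7 a formal negative charge. The product, `CC(=O)OC[C:4]([OH:8])(COC(C)=O)[O:5][OH:7]`, is a single molecule with no formal charges. Two bonds are new: C4-O8 forms, and O7-H8 forms. One bond is gone: O8-H8 breaks, and H8 passes from O8 to O7. C4-O5 drops to a single bond. C4 has four neighbours on the product side: the two methylene carbons, O5 and O8. O8 is the oxygen of a hydroxy group on C4 and keeps its one remaining hydrogen. O5, O7 and H8 make up a hydroperoxy group, bound to C4 through O5. The geometries come from B3LYP-D3(BJ)/def2-SVP and stay the same at both levels; reaction energies are differences between the separate, relaxed molecules of the two sides; all energies are electronic energies in the gas phase. For this step the calculation gives a reaction energy of -52.8 kcal/mol at B3LYP-D3(BJ)/def2-SVP and of -41.3 kcal/mol at B3LYP-D3(BJ)/def2-TZVP: the reaction energy shifts by +11.5 kcal/mol. Over 95 counted steps of this class, the shift has its median at +8.8 kcal/mol; +6.6 kcal/mol to +10.3 kcal/mol holds eight of ten; among those counted, this step lies over that span. Given a further step of the class, the class's rule gives its reaction energy at B3LYP-D3(BJ)/def2-TZVP as the one at B3LYP-D3(BJ)/def2-SVP plus 8.8 kcal/mol, give or take 2.2 kcal/mol, as far as that span reaches from the median; what the margin covers is the shift's spread among the counted steps, not the error of either level. For this step the rule yields -52.8 kcal/mol plus 8.8 kcal/mol, that is -44.0 kcal/mol, where B3LYP-D3(BJ)/def2-TZVP gives -41.3 kcal/mol; 2.7 kcal/mol apart, outside the margin. B3LYP-D3(BJ)/def2-TZVP puts this step's reaction energy too high: on the same geometries ωB97M-V/def2-TZVP gives -49.8 kcal/mol.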